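In `COC(=O)O[C:7]1=[CH:4][O:3][C:2]1(C)C>>COC(=O)O[C:7]([CH:4]=[O:3])=[C:2](C)C`, two methyl groups sit on C2, a methoxycarbonyloxy group sits on C7 through its single-bonded oxygen, and C4 carries one hydrogen atom. As drawn, from left to right, this step is a four-electron ring opening of a 2H-oxete. The reactant is a four-membered ring of C2, O3, C4 and C7. Within that ring, O3 bridges C2 and C4 as an ether oxygen, and C4 and C7 share the double bond, which makes the carbonate oxygen on C7 a vinylic substituent. C2 bears no hydrogen: its four bonds run to O3, to C7 and to the two methyl carbons. The product is an open-chain unsaturated aldehyde, in which O3 is the carbonyl oxygen on C4 and the resulting formyl group stands on C7 beside the carbonate oxygen. The O3-C2 bond breaks. The O3-C4 bond rises to a double bond. The C7-C2 bond rises to a double bond, with C2 now an alkene carbon. The C4-C7 bond drops to a single bond. The zero of every barrier is the reactant at its lowest located minimum; nothing was optimised in a solvent model: the gas-phase geometries are kept, and the energy in such a model is computed on them as they are; the barriers told here are electronic energies, all at B3LYP-D3(BJ)/def2-SVP. In a conductor-like polarizable continuum model of acetonitrile this step's barrier is 21.7 kcal/mol; in the SMD (solvation model based on density) continuum model of acetonitrile it is 21.8 kcal/mol, a shift of +0.1 kcal/mol with the change of model. Taking the 318 counted steps of the class together, a median shift of +0.3 kcal/mol is found, and a span of +0.1 kcal/mol to +0.5 kcal/mol for eight of ten; this step is one of the counted; it lies at the lower edge of that span. Turning to a further step of this class, to get the barrier in the SMD model of acetonitrile, add 0.3 kcal/mol to the one in the conductor-like model of acetonitrile; the margin on that is 0.2 kcal/mol, the span's greatest distance from the median; the margin tells how well the one model's barrier can stand in for the other's, nothing on either model's accuracy; more than half of the median shift is margin here (0.2 kcal/mol of 0.3 kcal/mol): the direction carries to a further step, the size much less so. Carried out on this step, the rule gives 21.7 kcal/mol plus 0.3 kcal/mol, that is 22.0 kcal/mol; the barrier computed in the SMD model of acetonitrile is 21.8 kcal/mol, and that leaves 0.2 kcal/mol, inside the margin; the barrier in the conductor-like model of acetonitrile, left as it is, lies 0.1 kcal/mol from the value computed in the SMD model of acetonitrile: nearer than the rule's estimate.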